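`CC(C)[CH:9]([O:7][C:8](C)=O)[NH2:4]`

Look at one carbon today, and at nothing else. The single change between our two structures is the group on C9: an isopropyl group in `CC(=O)OC(N)C(C)C`, a methyl group in `CC(=O)OC(C)N`. Everything else is drawn the same way in both.

Where does that group sit? Directly on a reacting atom. Here is the isopropyl case with its labels: `CC(C)[CH:9]([O:7][C:8](C)=O)[NH2:4]>>C[C:8](=O)[NH2:4].CC(C)[CH:9]=[O:7]`. C9 carries the amino nitrogen N4 and the ester oxygen O7, and O7 is joined to the acyl carbon C8. To reach the amide and the aldehyde, C8-N4 forms, O7-C8 breaks and C9-N4 breaks, while C9-O7 rises to a double bond. The four reacting atoms N4, C8, O7 and C9 form a ring of four atoms at the transition state. You can read all of that off the drawing.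

What is open? How high is the barrier in each member, and what does the exchange of the group do to it? How far has each bond come at the saddle point? Where does the step end in energy?

Before any energy, the convention: unless something else is named, an energy here is an electronic energy at ωB97M-V/def2-TZVP on geometries from B3LYP-D3(BJ)/def2-SVP in the gas phase, and a barrier is counted from the minimum at the reactant end of the path. Now the barrier: going from the methyl member to the isopropyl member lowers the barrier in electronic energy above the minimum at the reactant end of the path at ωB97M-V/def2-TZVP//B3LYP-D3(BJ)/def2-SVP in the gas phase by 1.3 kcal/mol, from 48.9 kcal/mol to 47.6 kcal/mol.

Next you look at the two transition states, bond by bond. One note on the measure: bond orders are Wiberg bond orders in the IAO basis, at B3LYP-D3(BJ)/def2-SVP.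

The varied group stands on C9. The bond to ask about at the start is C9-N4, the bond that C9 gives up. In the computed structures, the share of its change in bond order that C9-N4 has made at the transition state of the methyl member, 31%, and that at the transition state of the isopropyl member, 29%, are about the same.

What about the bond that takes the nitrogen in? For C8-N4, the share of its change in bond order that C8-N4 has made at the transition state of the methyl member, 61%, and that at the transition state of the isopropyl member, 60%, are about the same. Within each member you can set this bond against C9-N4: at the transition state of the isopropyl member, C9-N4 is less advanced than C8-N4, and C8-N4 is further along than C9-N4 at the transition state of the methyl member.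

Then comes the ester bond between O7 and C8. According to the calculation, the share of its change in bond order that C8-O7 has made at the transition state of the methyl member, 74%, and the share of its change in bond order that O7-C8 has made at the transition state of the isopropyl member, 75%, are about the same. Again set it against C9-N4 in each member: O7-C8 is further along than C9-N4 at the transition state of the isopropyl member, and at the transition state of the methyl member, C9-N4 is less advanced than C8-O7.

How do the three bonds look as a group? The mean share of their change in bond order that the three forming and breaking bonds have made at the transition state of the methyl member, 56%, and that at the transition state of the isopropyl member, 55%, are about the same. As for the position along the path, the transition state is central in both members. And how evenly do the bonds change? The synchronicity at the transition state of the methyl member, 0.78, and that at the transition state of the isopropyl member, 0.77, are about the same.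

One question remains: where does the step end? At the product side, the reaction energy in electronic energy between the minima at the two ends of the path at ωB97M-V/def2-TZVP//B3LYP-D3(BJ)/def2-SVP in the gas phase for the isopropyl member, 6.4 kcal/mol, is lower than that for the methyl member, 8.8 kcal/mol.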